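In `O=[C:6]=[CH:2]Br.FC[CH:3]=[O:4]>>O=[C:6]1[C@H:2](Br)[C@@H:3](CF)[O:4]1`, C2 of the ketene carries a bromine and a hydrogen and is double-bonded to C6, the carbon that also holds the ketene oxygen. On the aldehyde, C3 carries a hydrogen and a fluoromethyl group and is double-bonded to O4; the fluorine stands on the carbon next to C3. The step drawn here, read from left to right, is a [2+2] cycloaddition of a ketene with a carbonyl compound to a beta-lactone. Bromoketene and fluoroacetaldehyde are two open-chain molecules on the left. The right side is one molecule with one four-membered ring, running C6, C2, C3, O4 and back to C6, and C6 carries a carbonyl oxygen outside the ring. Two bonds form: C2-C3 joins the two carbons, and C6-O4 joins the ketene carbon to the aldehyde oxygen. C2-C6 drops to a single bond, and C3-O4 drops to a single bond. The drawing shows no bond lost altogether. C2 and C3 are now ring carbons with four different groups each, and the product is drawn with a defined configuration at both.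

Reaction energies are differences between the separate, relaxed molecules of the two sides; one set of geometries, optimised at B3LYP-D3(BJ)/def2-SVP, serves both levels; all energies are electronic energies in the gas phase. At B3LYP-D3(BJ)/def2-SVP this step's reaction energy is -38.5 kcal/mol; at B3LYP-D3(BJ)/def2-TZVP it is -32.2 kcal/mol: a shift of +6.3 kcal/mol. Among the 383 steps counted for this class, shifts run from +5.4 kcal/mol to +7.4 kcal/mol in eight cases of ten, with a median of +6.3 kcal/mol; this step is among those counted and lies inside that span. With a further step of this class in hand, the reaction energy at B3LYP-D3(BJ)/def2-TZVP is estimated as the one at B3LYP-D3(BJ)/def2-SVP plus 6.3 kcal/mol, give or take 1.1 kcal/mol, that span's farthest reach from its median; that margin is on the change of level alone. Worked on this step, -38.5 kcal/mol plus 6.3 kcal/mol makes -32.2 kcal/mol: the value at B3LYP-D3(BJ)/def2-TZVP, to the tenth.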